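An enamine and a vinyl ether combine into one molecule: `C/[CH:7]=[CH:9]/N.C=[CH:2][O:1]C>>C=[CH:2][CH:7](C)[CH:9](N)[O:1]C`. How high is the barrier of this step, and where does its transition state stand between the reactants and the product? The convention for the reply is this: the level is B3LYP-D3/TZVP in the gas phase and the energies are given in electronic energy, unless something else is named; a barrier is counted from the separate reactants, each as the data set optimised it on its own. The RGD1 data set gives the energies, at B3LYP-D3/TZVP; ours, on the set's geometries, are the bond orders and charges, at B3LYP-D3(BJ)/def2-SVP; the set assigned the saddle point to this reaction with a trained classifier, and it reports no path followed from it at a DFT level.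

Begin with the drawn structures. One reactant, `C/[CH:7]=[CH:9]/N`, is a propenyl amine whose double bond joins C7, the carbon with the methyl group, to C9, the carbon with the amino group. The other, `C=[CH:2][O:1]C`, is methyl vinyl ether, in which the vinyl carbon C2 holds the methoxy oxygen O1. In the product `C=[CH:2][CH:7](C)[CH:9](N)[O:1]C` the vinyl group sits on C7 and the methoxy group sits on C9. So the ether has been split and its two parts are added to the two ends of the enamine double bond. C2-C7 forms, O1-C9 forms, and C2-O1 breaks. C9-C7 drops to a single bond. The four atoms C2, C7, C9 and O1 make up a ring of four at the saddle point.

What does that ring look like? The calculation gives 1.62 Å for C2-C7 and 2.19 Å for O1-C9 and 1.67 Å for C2-O1 at the transition state.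

How far has each of the three bonds changed in this one picture? A word on the measure: by bond order is meant the Wiberg bond order in the IAO basis, by charge the IAO charge, at B3LYP-D3(BJ)/def2-SVP on the data set's geometries. For the new carbon-carbon bond, C2-C7 has made 82% of its change in bond order at the transition state. For the new carbon-oxygen bond, O1-C9 has made 25% of its change in bond order, and for the old one, C2-O1 has made 46% of its change in bond order. Comparing the two new bonds directly, the bond order of O1-C9 at the transition state, 0.24, is smaller than that of C2-C7, 0.83. How evenly do the changes run? The calculation gives a synchronicity of 0.69 at the transition state.

What has become of the enamine double bond? The calculation finds a C9-C7 bond order of 1.09 at the transition state.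

With C2-O1 weakened and O1-C9 at that distance, how is charge spread over the oxygen and the carbon it is to bond with? The calculation puts O1 with a charge of -0.48 e and C9 with a charge of 0.11 e.

Where then does the saddle point stand overall? Here on average the three forming and breaking bonds stand at 51% of their change in bond order, and the transition state is central.

Now the energies. How high is the climb? The calculation gives a barrier of 50.8 kcal/mol in electronic energy at B3LYP-D3/TZVP in the gas phase (above the separate reactants, each as the data set optimised it on its own). What does the product side bring? The calculation gives a reaction energy of -19.3 kcal/mol in electronic energy at B3LYP-D3/TZVP in the gas phase (between the molecules of the two sides, each as the data set optimised it on its own). For the way back the calculation gives a reverse barrier of 70.1 kcal/mol in electronic energy at B3LYP-D3/TZVP in the gas phase (above the product as the data set optimised it on its own).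

In short: a barrier of 50.8 kcal/mol in electronic energy at B3LYP-D3/TZVP in the gas phase (above the separate reactants, each as the data set optimised it on its own); a central transition state.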